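`FC(F)(F)[C:6]#[N+:8][O-:5].C[C:3](C)=[N:7]CC#N>>C[C:3]1(C)[O:5][N:8]=[C:6](C(F)(F)F)[N:7]1CC#N`

`C=C[C:6]#[N+:8][O-:5].C[C:3](C)=[N:7]CC#N>>C=C[C:6]1=[N:8][O:5][C:3](C)(C)[N:7]1CC#N`

The two reactions shown share their class: either one, taken from left to right as drawn, is a 1,3-dipolar cycloaddition of a nitrile oxide to an imine.

The single change between the trifluoromethyl member and the vinyl member is the group on C6: trifluoromethyl in the one, vinyl in the other. On the left-hand side of each reaction stand two molecules: the nitrile oxide, in which C6 is triply bonded to N8 and N8 is bonded to O5, with formal charges on N8 and O5; and the imine, in which C3 is doubly bonded to N7. The imine is the same in both members. On the right-hand side stands one neutral molecule, a ring of five atoms: C3, O5, N8, C6 and N7 in that sequence. Two bonds form in each reaction, the same two in both: C6-N7 and O5-C3. C6-N8 drops to a double bond, and N7-C3 drops to a single bond. No bond breaks, and the formal charges on N8 and O5 are gone. The changed group stands directly on an atom whose bonds change, C6, on both sides. On the left-hand side C6 has N8 as its one neighbour besides the group; on the right-hand side it has N8 and N7 as ring neighbours. The atoms of the group itself are not among those whose bonds change.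

In the solvent model no structure is relaxed again: reactants and products stand as optimised in the gas phase; both reaction energies are defined alike: the difference between the separate, relaxed molecules of the two sides, with the left-hand side subtracted; a difference of 1.0 kcal/mol or less is too close to call; above that, the lower reaction energy is the more negative or less positive one; the reaction energies compared are electronic ones, from the single level B3LYP-D3(BJ)/def2-SVP.

In the gas phase the reaction energy of the trifluoromethyl member is -45.4 kcal/mol and that of the vinyl member -39.4 kcal/mol; the trifluoromethyl member's reaction energy is the lower of the two, by 6.0 kcal/mol.

In a conductor-like polarizable continuum model of toluene, -45.7 kcal/mol is computed as the reaction energy of the trifluoromethyl member, -38.8 kcal/mol as that of the vinyl member; the difference comes to 6.9 kcal/mol, and the lower value belongs to the trifluoromethyl member.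

The difference, the vinyl member's reaction energy less the trifluoromethyl member's, is itself a reaction energy: that of a formal exchange, the vinyl member's reaction run forwards and the trifluoromethyl member's run backwards.

Between the gas phase and the conductor-like model of toluene the shifts in reaction energy are -0.3 kcal/mol for the trifluoromethyl member, +0.6 kcal/mol for the vinyl member; that takes the difference from +6.0 kcal/mol to +6.9 kcal/mol: a change of 0.9 kcal/mol.

The count for this class covers 79 pairs built from 66 reactions: signs aside, the median is 0.4 kcal/mol for a reaction energy's shift and 0.4 kcal/mol for a difference's change, and 0.8 kcal/mol bounds the change in eight pairs out of ten; a lower member is named in the gas phase in 66 pairs; in the conductor-like model of toluene that member stays lower in 65, gives way in none, and the call is too close in 1; that count includes this pair.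

On a further pair from this class, carry the difference in the gas phase over unchanged; eight times out of ten the difference in the conductor-like model of toluene lies within 0.8 kcal/mol of that; in 65 of the 66 ranked pairs the lower member stays the same; in this class one reaction energy alone shifts no more than a difference changes: 0.4 kcal/mol against 0.4 kcal/mol in the median; the counts compare one setting with the other and give no verdict on the continuum model.

This pair: a change of 0.9 kcal/mol in the difference, outside the 0.8 kcal/mol that covers eight pairs in ten; the trifluoromethyl member stays the lower member, in the gas phase and in the conductor-like model of toluene.

How often such an estimate holds was counted on some computed cases of the class; for further cases it may hold less often.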